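The bonds that have to be made and broken are named by the atom labels of the drawn reaction, `COC(=O)[c:6]1[n:5][n:4][n:1](-c2c(F)c(F)c(F)c(F)c2F)[n:2]1>>COC(=O)[C:6]#[N+:2][N-:1]c1c(F)c(F)c(F)c(F)c1F.[N:5]#[N:4]`. The step drawn here, read from left to right, is a loss of dinitrogen from a 2-substituted tetrazole to a nitrile imine. The reactant is a five-membered ring of one carbon and four nitrogen atoms, linked in the sequence C6, N5, N4, N1, N2 and closed by the bond from N2 to C6. C6 carries a methyl ester group through its carbonyl carbon. N1 carries a pentafluorophenyl ring, a six-membered carbon ring with fluorine on each of the five positions beside the point of attachment. The reactant as drawn has no formal charges. Two ring bonds break, C6-N5 and N1-N4. Each of them joins a substituted ring atom to one member of the pair N4 and N5, and N2, which lies between the substituted atoms C6 and N1, belongs to neither of them. The pair N4 and N5 departs as dinitrogen, in which N4-N5 is a triple bond. The other product is an open chain of three atoms, C6, N2 and N1. In this chain, C6-N2 is drawn as a triple bond and N2 bears a formal positive charge. N1 is joined to N2 by a single bond and bears a formal negative charge. Barriers are told in electronic energy, at B3LYP-D3(BJ)/def2-SVP; as its zero a barrier has the reactant at its lowest located minimum; the structures are the gas-phase ones throughout, and a solvent model is laid on them in single-point calculations. This step's barrier stands at 33.4 kcal/mol in a conductor-like polarizable continuum model of acetonitrile and at 34.6 kcal/mol in the SMD (solvation model based on density) continuum model of acetonitrile, and the shift is +1.2 kcal/mol. Among the steps counted for the class, 274 in all, the median shift of the barrier is +1.1 kcal/mol; eight of ten lie between +0.7 kcal/mol and +1.3 kcal/mol; this step belongs to those counted and lies within that span. With a further step of the class in view, the barrier in the SMD model of acetonitrile is estimated as the one in the conductor-like model of acetonitrile plus 1.1 kcal/mol; the margin that goes with the estimate is 0.4 kcal/mol (so far does the span reach from its median); that margin is on the change of model alone. For the step at hand, 33.4 kcal/mol plus 1.1 kcal/mol gives 34.5 kcal/mol; the calculation in the SMD model of acetonitrile gives 34.6 kcal/mol, so that 0.1 kcal/mol lies between the two, inside the margin; without the 1.1 kcal/mol of the rule the gap is 1.2 kcal/mol.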